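`CO[c:3]1o[cH:2][cH:8][cH:6]1.C/[CH:9]=[CH:1]\C#N>>CO[C@:3]12O[C@H:2]([CH:8]=[CH:6]1)[C@@H:9](C)[C@H:1]2C#N`

`CS[c:3]1o[cH:2][cH:8][cH:6]1.C/[CH:9]=[CH:1]\C#N>>CS[C@@:3]12O[C@@H:2]([CH:8]=[CH:6]1)[C@H:9](C)[C@@H:1]2C#N`

One class holds both reactions shown: taken from left to right as drawn, either one is a Diels-Alder reaction.

One group is swapped between these two drawings: the methoxy member carries a methoxy group on C3 of the furan, and the methylthio member carries a methylthio group on that carbon. On the left-hand side of each reaction stand two molecules: the substituted furan, a five-membered ring of C3, C6, C8, C2 and the ring oxygen, and the alkene partner, whose C9 bears a methyl group and whose C1 bears a cyano group. On the right-hand side stands one molecule. It has two bonds that the left-hand side lacks: C3-C1 and C2-C9. These close a new six-membered carbon ring of C3, C6, C8, C2, C9 and C1, and the ring oxygen now forms a bridge between C3 and C2. C3-C6, C8-C2 and C1-C9 each drop to a single bond, and C6-C8 rises to a double bond. The swapped group sits directly on an atom whose bonds change. On the left-hand side, C3 is a ring carbon bonded to the oxygen; on the right-hand side, it is a bridgehead holding the group, the bridging oxygen, C6 and C1.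

Either member's reaction energy is a difference between the separate, relaxed molecules of the two sides: right-hand side less left-hand side; reaction energies are ranked with their signs, the more negative being the lower, and not ranked at 1.0 kcal/mol or less apart; neither the kind of energy nor the medium changes: each number is an electronic reaction energy in the gas phase; reactants and products keep the structures optimised at B3LYP-D3(BJ)/def2-SVP, at whichever level their energy is computed.

Taken at B3LYP-D3(BJ)/def2-SVP, the reaction energy is -8.4 kcal/mol in the methoxy member's case and -5.3 kcal/mol in the methylthio member's: the methoxy member is lower in reaction energy by 3.1 kcal/mol.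

At B3LYP-D3(BJ)/def2-TZVP, -3.5 kcal/mol is computed as the reaction energy of the methoxy member, -0.1 kcal/mol as that of the methylthio member: a difference of 3.4 kcal/mol, and the methoxy member lies lower.

Subtracting the methoxy member's reaction energy from the methylthio member's gives the energy of a formal exchange: the methylthio member's reaction forwards, the methoxy member's backwards.

The step from B3LYP-D3(BJ)/def2-SVP to B3LYP-D3(BJ)/def2-TZVP changes the reaction energy of the methoxy member by +4.9 kcal/mol and that of the methylthio member by +5.2 kcal/mol; the difference was +3.1 kcal/mol and becomes +3.4 kcal/mol: a change of 0.3 kcal/mol.

Within the class (3,580 counted pairs from 3,825 reactions), by size, reaction energies shift by 7.7 kcal/mol in the median and differences change by 0.4 kcal/mol; eight in ten differences change by no more than 0.9 kcal/mol; for the 2,304 pairs that can be ranked at B3LYP-D3(BJ)/def2-SVP, the ranking at B3LYP-D3(BJ)/def2-TZVP is the same in 2,049, reversed in 27 and too close to call in 228; that count includes this pair.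

In the case of one more pair from this class, the difference at B3LYP-D3(BJ)/def2-SVP is kept as the estimate at B3LYP-D3(BJ)/def2-TZVP, with 0.9 kcal/mol either way covering eight cases out of ten; the lower member stays the lower in 2,049 of 2,304 pairs that can be ranked; one reaction energy alone shifts by 7.7 kcal/mol in the median, at least double the 0.4 kcal/mol of a difference; whether either level is right in itself, these counts do not say.

In this pair the difference changes by 0.3 kcal/mol, within the rule's 0.9 kcal/mol; and the methoxy member keeps the lower reaction energy from B3LYP-D3(BJ)/def2-SVP to B3LYP-D3(BJ)/def2-TZVP.

How often such an estimate holds was counted on some computed cases of the class; for further cases it may hold less often.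

On the same geometries the more reliable ωB97M-V/def2-TZVP gives reaction energies of -14.1 kcal/mol for the methoxy member and -10.8 kcal/mol for the methylthio member.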